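On the left of `CO[C@@H:2]1[C:3](=O)[CH:4]=[C:6]1Cc1ccccc1>>CO/[CH:2]=[C:6](\Cc1ccccc1)[CH:4]=[C:3]=O`, a methoxy group and a hydrogen sit on C2, a carbonyl oxygen sits on C3, a hydrogen sits on C4 and a benzyl group sits on C6. These four carbons make up the four-membered ring of a cyclobutenone: C2 is bonded to C3 and C6, C3 to C4, and C4 to C6 by the ring's carbon-carbon double bond. C2 is the saturated ring carbon and is drawn as a stereocentre; it stands between the carbonyl carbon C3 and the alkene carbon C6. The benzyl group therefore stands on the alkene carbon bonded to C2, and the alkene carbon C4 is bonded to C3. On the right, the ring is gone: the chain runs from C2 through C6 and C4 to C3, and C3 carries the carbonyl oxygen, so the product is a vinylketene. Set atom by atom against the left side, the right side shows that C2-C3 breaks; this bond joins the saturated ring carbon to the carbonyl carbon. No bond forms between atoms that were unbonded on the left. The other ring bonds change their drawn order: C3-C4 rises to a double bond, C2-C6 rises to a double bond, and C4-C6 drops to a single bond. C3 thus carries two double bonds, one to C4 and one to oxygen, while C2 keeps its methoxy group and its hydrogen as an alkene carbon. The benzyl group stays on C6, and the phenyl ring takes part in none of the drawn changes. Outside the phenyl ring, the left side has two double bonds and the right side three, and neither side bears a formal charge. The stereocentre at C2 is gone on the right, where the C2-C6 double bond is drawn with a defined geometry. All of these bond changes belong to one step, so a single saddle point separates the ring from the open chain. How high does it lie?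

Each number in a solvent rests on single points at the gas-phase geometries, in electronic energy at B3LYP-D3(BJ)/def2-SVP, and is set against the gas phase; the barrier is counted from the minimum at the reactant end of the path; up to 0.5 kcal/mol counts as about the same. For this ring opening the calculation finds a barrier of 21.7 kcal/mol in the gas phase. With the conductor-like model, acetonitrile raises the barrier by 1.0 kcal/mol; toluene raises it by 0.6 kcal/mol. With SMD, acetonitrile raises the barrier by 1.4 kcal/mol; toluene raises it by 1.0 kcal/mol. The conductor-like model and SMD lie within 0.5 kcal/mol of each other in the barrier, for each solvent. Charges are IAO charges. The labelled atoms are the ring carbons of the reactant as drawn, C2, C3, C4 and C6; at them C2-C3 breaks, C3-C4 and C2-C6 rise to double bonds, and C4-C6 drops to a single bond. The labelled atoms bear about as much charge, whatever its sign, at the transition state as at the reactant end of the path. In every 100 steps computed alike whose labelled atoms bear about as much charge, signs aside, at the transition state, acetonitrile in the conductor-like model lowers the barrier in 48, raises it in 17 and leaves it about the same in 35: this step belongs to the 17 with the higher barrier; in SMD acetonitrile raises this step's barrier.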